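Note to self, one step, read straight off the drawing. In `C[C:9](O)=[O:6].C=[C:5]=[C:4](C)C>>C=[C:5]1[C@:9](C)(O)[O:6][C:4]1(C)C` a methyl group and a hydroxyl group sit on C9 of acetic acid, beside its double bond to O6, and two methyl groups sit on C4 of the allene. The steps classed with this one are steps that start from two molecules, taken from a public data set and computed anew; they share one pattern of bonds with it: a carbon-carbon bond forms, a carbon-oxygen bond forms, a carbon-carbon double bond becomes a single bond and a carbon-oxygen double bond becomes a single bond. Of a structure only the changing bonds, and which of them have an atom in common, decide on membership; 10 non-hydrogen atoms is the largest member's size.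

The two partners are acetic acid, `C[C:9](=[O:6])O`, and the allene, `C=[C:5]=[C:4](C)C`. In the allene, C5 is the central carbon: it carries one double bond to C4 and another to a terminal methylene carbon, and it bears no hydrogen. C4 bears no hydrogen either, and its neighbours are C5 and the two methyl carbons. On the acid side, C9 is the carbonyl carbon and O6 the carbonyl oxygen. Two bonds form between the molecules: C9-C5 joins the carbonyl carbon to the central allene carbon, and O6-C4 joins the carbonyl oxygen to the dimethyl-substituted allene carbon. C4-C5 drops to a single bond, and C9-O6 drops to a single bond. At the saddle point the reacting atoms form a ring of four atoms. The product, `C=[C:5]1[C:4](C)(C)[O:6][C@@:9]1(C)O`, is an oxetane with a methylene group on the ring carbon C5. C9 now bears two oxygens, O6 in the ring and the hydroxyl group, and it is drawn as a stereocentre. C4 now bears O6.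

One level throughout, B3LYP-D3(BJ)/def2-SVP, geometries and harmonic frequencies included; 298.15 K, ideal gases at 1 atm each; in this class two molecules meet at the saddle point; each barrier is taken from the separated molecules. Zero-point energy, thermal enthalpy and entropy all change on the way up; the first two changes, and minus the temperature times the third, make the electronic barrier a free energy of activation. For this step the calculation gives 50.6 kcal/mol in electronic energy and 63.5 kcal/mol in free energy: its correction is +12.9 kcal/mol. The entropy term alone comes to +13.8 kcal/mol: at the saddle point two molecules move as one unit, and free motion has turned into vibration. 181 steps of the class are counted: their median correction is +13.7 kcal/mol, and four of five run from +12.1 kcal/mol to +15.3 kcal/mol; this step's correction lies inside that range. A margin of 1.6 kcal/mol around the electronic barrier plus 13.7 kcal/mol took in at least four in five of these steps: keep it for a further step. Applied here the rule yields 64.3 kcal/mol, the calculation 63.5 kcal/mol; that leaves 0.8 kcal/mol, which is inside the margin.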